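Look first at the ring on the left of this reaction: `COC(=O)[C:9]1=[C:6](COC(C)=O)[N:3](C)[C:7](=[O:2])[C:1]1=[O:5]>>COC(=O)[C:9](/[C:6](COC(C)=O)=[N:3]/C)=[C:1]=[O:5].[C-:7]#[O+:2]`. The ring has five members. C7 carries the carbonyl oxygen O2 and is bonded to N3 and C1. N3 bears a methyl group, and C1 carries a second carbonyl oxygen, O5. Next to C1 stands C9 with its methyl ester group, and C6 bears the acetoxymethyl group.

The step drawn here, read from left to right, is a loss of carbon monoxide from a pyrrole-2,3-dione to an imidoylketene.

Two bonds break, N3-C7 and C7-C1, and C7 leaves with O2. Now count what must change in the rest of the ring. N3-C6 rises to a double bond, C1-C9 rises to a double bond, and C9-C6 drops to a single bond, while C7-O2 rises to a triple bond in the departing carbon monoxide.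

Which of the two breaking bonds should give way first? One would expect C7-C1 to be the weak link because it joins two carbonyl carbons. The nitrogen lone pair should strengthen N3-C7 as an amide bond. The forecaster expected C7-C1 to stretch ahead of N3-C7. The path should then run in two stages, the loss of C7-C1 and then the release of N3-C7 as carbon monoxide departs. The forecaster reasoned that both ring bonds would have to be largely gone before the new pi system could compensate, and that the transition state should be late. The forecaster reasoned that the barrier would have to pay for two ring bonds breaking.

Now walk the path with me. Barriers are counted from the minimum at the reactant end of the path; unless something else is named they are given in electronic energy, in the gas phase, at B3LYP-D3(BJ)/def2-SVP. Bond orders are Wiberg bond orders in the IAO basis.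

Put your eye on N3-C7 and C7-C1. At 26% of the stretch of the path in which the bonds change the electronic energy at B3LYP-D3(BJ)/def2-SVP in the gas phase is 32.4 kcal/mol above the minimum at the reactant end of the path, with N3-C7 at 1.71 Å (bond order 0.70), C7-C1 at 1.92 Å (0.61).

Where does the transition state lie? The transition state lies at 55% of the stretch of the path in which the bonds change. The blind forecast that the transition state would be late holds: judged by how far the bond changes have come at the transition state, 74% on average (under 40% early, over 60% late), the transition state is late; the per cent of the stretch says where it lies on the way, which is another measure.

How high is the top of the climb? The calculation gives a barrier in electronic energy above the minimum at the reactant end of the path at ωB97M-V/def2-TZVP//B3LYP-D3(BJ)/def2-SVP in the gas phase that comes to 41.7 kcal/mol. Beside it stands a barrier in electronic energy above the minimum at the reactant end of the path at B3LYP-D3(BJ)/def2-SVP in the gas phase that comes to 44.8 kcal/mol. The blind forecast of 37.0 kcal/mol for the barrier in electronic energy above the minimum at the reactant end of the path at B3LYP-D3(BJ)/def2-SVP in the gas phase lies 7.8 kcal/mol under the calculated value.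

Do N3-C7 and C7-C1 change together or one after the other? The blind forecast that C7-C1 would change before N3-C7 along the path has the numbers leaning its way: the lengths and bond orders put C7-C1 ahead, though not by enough on every measure for a firm call.

And how many stages does the path run in? The forecast that the path would run in two stages does not hold: the path has a single stage.

Past the saddle point, stay with C7 and its two bonds. At 76% of the stretch of the path in which the bonds change the electronic energy at B3LYP-D3(BJ)/def2-SVP in the gas phase is 43.0 kcal/mol above the minimum at the reactant end of the path, with N3-C7 at 2.34 Å (bond order 0.16), C7-C1 at 2.56 Å (0.08). At 76% of that stretch the path is not yet at its end: the energy there lies 8.3 kcal/mol above the minimum at the product end of the path. The step carries a reaction energy of 34.7 kcal/mol in electronic energy between the minima at the two ends of the path at B3LYP-D3(BJ)/def2-SVP in the gas phase. B3LYP-D3(BJ)/def2-SVP puts this step's reaction energy too high: on the same geometries ωB97M-V/def2-TZVP gives +25.8 kcal/mol.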